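The azide `C=C[N:2]=[N+:5]=[N-:7]` carries a vinyl group on its substituted nitrogen, N2, which is joined through the central nitrogen N5 to the terminal nitrogen N7. The alkene `CCO[C:4](C)=[CH2:8]` has two unlike ends. C8 is a methylene end with two hydrogens, while C4 bears a methyl group and an ethoxy group, whose oxygen is bonded directly to that carbon, and C4 carries no hydrogen. Each end of the azide must bond to one alkene carbon, and two pairings are possible. On the substituted carbon at terminal nitrogen path, N2-C8 forms and N7-C4 forms: `C=C[N:2]=[N+:5]=[N-:7].CCO[C:4](C)=[CH2:8]>>C=C[N:2]1[N:5]=[N:7][C@@:4](C)(OCC)[CH2:8]1`. On the substituted carbon at substituted nitrogen path, N2-C4 forms and N7-C8 forms: `C=C[N:2]=[N+:5]=[N-:7].CCO[C:4](C)=[CH2:8]>>C=C[N:2]1[N:5]=[N:7][CH2:8][C@:4]1(C)OCC`. Both products are five-membered rings built from the three nitrogens and the two alkene carbons. In the product of the substituted carbon at terminal nitrogen path, C4 is bonded to N7, and the vinyl-bearing N2 is bonded to the methylene carbon C8. In the product of the rival path, C4 is bonded directly to N2. On each path C4-C8 drops to a single bond, and N2-N5 drops to a single bond as well.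

From the structures one would expect the ethoxy oxygen to push electron density through the double bond onto C8, and C8 should then be the nucleophilic end of the alkene. C4 should be the carbon able to carry positive charge. The forecaster reasoned that N7 would be the electrophilic end of the azide and that N2 would be its nucleophilic end. The forecaster expected the azide to accept density from the alkene. The forecaster reasoned that the ethoxy oxygen and the methyl group would stabilise a partial positive charge at C4 on the substituted carbon at substituted nitrogen path. The forecaster thought that the charges would be mismatched on the substituted carbon at terminal nitrogen path. The forecaster expected that the substituted carbon at substituted nitrogen path would have the lower barrier. The forecaster guessed a size for the gap between the two barriers as well.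

Throughout, energies are given in electronic energy at ωB97M-V/def2-TZVP//B3LYP-D3(BJ)/def2-SVP in the gas phase and a barrier is counted from the separated molecules, unless something else is named. The blind forecast that the substituted carbon at substituted nitrogen path would have the lower barrier holds: the barrier in electronic energy above the separated molecules at ωB97M-V/def2-TZVP//B3LYP-D3(BJ)/def2-SVP in the gas phase on the substituted carbon at terminal nitrogen path, 25.9 kcal/mol, is higher than that on the substituted carbon at substituted nitrogen path, 21.8 kcal/mol. On the size of the gap, the blind forecast of 4.0 kcal/mol for the gap by which the substituted carbon at substituted nitrogen path would lie below the other, both barriers taken in electronic energy above the separated molecules at ωB97M-V/def2-TZVP//B3LYP-D3(BJ)/def2-SVP in the gas phase, came out 0.1 kcal/mol too small, which counts as a hit. For the fork as a whole, the barrier in electronic energy above the separated molecules at ωB97M-V/def2-TZVP//B3LYP-D3(BJ)/def2-SVP in the gas phase of the substituted carbon at terminal nitrogen path lies 4.1 kcal/mol above that of the substituted carbon at substituted nitrogen path, and the substituted carbon at substituted nitrogen path is favoured over the substituted carbon at terminal nitrogen path, of the paths computed.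

The transition states themselves come next. On each path the reacting atoms form a ring of five atoms. In this account, by bond order is meant the Wiberg bond order in the IAO basis, at B3LYP-D3(BJ)/def2-SVP. The transition state is early in both paths. Take the substituted carbon at terminal nitrogen path, where N2-C8 and N7-C4 are the bonds being made. There, N2-C8 has made 36% of its change in bond order at the transition state of the substituted carbon at terminal nitrogen path, and N7-C4 has made 35% of its change in bond order. On the rival path the bonds being made are N2-C4 and N7-C8. N2-C4 has made 23% of its change in bond order at the transition state of the substituted carbon at substituted nitrogen path, and N7-C8 has made 43% of its change in bond order. N7-C8 is further along than N2-C4 at the transition state of the substituted carbon at substituted nitrogen path.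

Set side by side, the two transition states can be asked two questions. The opening question is how far the forming bonds have come on average: the mean share of their change in bond order that the two forming bonds have made at the transition state of the substituted carbon at substituted nitrogen path, 33%, and that at the transition state of the substituted carbon at terminal nitrogen path, 36%, are about the same. The second question is the synchronicity: the synchronicity at the transition state of the substituted carbon at substituted nitrogen path, 0.70, is smaller than that at the transition state of the substituted carbon at terminal nitrogen path, 0.99. The two products are next: the reaction energy in electronic energy between the separate, relaxed molecules of the two sides at ωB97M-V/def2-TZVP//B3LYP-D3(BJ)/def2-SVP in the gas phase on the substituted carbon at substituted nitrogen path, -31.0 kcal/mol, and that on the substituted carbon at terminal nitrogen path, -30.4 kcal/mol, are about the same. Finally, the barrier in electronic energy above the separated molecules at B3LYP-D3(BJ)/def2-SVP in the gas phase on the substituted carbon at substituted nitrogen path, 13.8 kcal/mol, is lower than that on the substituted carbon at terminal nitrogen path, 19.0 kcal/mol.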